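Which bonds have to be made and which broken in `[CH:5]#[N+:3][CH2-:8].C[C:1](C)=[CH2:2]>>C[C:1]1(C)[CH2:8][N:3]=[CH:5][CH2:2]1`? You make C5-C2 and C8-C1. As drawn, from left to right, this step is a 1,3-dipolar cycloaddition of a nitrile ylide to an alkene. And the bonds to break? You break none outright: C2-C1 drops to a single bond, and the triple bond between C5 and N3 is drawn double in the product. What is each molecule? One is the nitrile ylide: C5 carries one hydrogen and is triple-bonded to N3, which bears the positive charge, and C8, a methylene end on N3, bears the negative charge. The other is an alkene: C2 is a methylene end, and C1 carries two methyl groups. What do you get? A neutral five-membered ring running C1, C8, N3, C5, C2. Nothing was optimised in a solvent model: the gas-phase geometries are kept, and the energy in such a model is computed on them as they are; barriers are heights above the separated molecules; one level serves throughout, B3LYP-D3(BJ)/def2-SVP, and the energies are electronic. The barrier of this step is 8.6 kcal/mol in the gas phase, 11.0 kcal/mol in a conductor-like polarizable continuum model of acetonitrile; that makes a shift of +2.4 kcal/mol. Looking at all 166 counted steps of this class, the median of the shifts is +1.8 kcal/mol, and +0.8 kcal/mol to +2.7 kcal/mol is the span of eight in ten; this step is one of the counted; it lies within that span. When a further step of the class is taken up, the barrier in the gas phase plus 1.8 kcal/mol serves as the estimate of the one in the conductor-like model of acetonitrile, the margin being 1.0 kcal/mol, the span's greatest distance from the median; what the margin covers is the shift's spread among the counted steps, not a model's error; more than half of the median shift is margin here (1.0 kcal/mol of 1.8 kcal/mol): the direction carries to a further step, the size much less so. Carried out on this step, the rule gives 8.6 kcal/mol plus 1.8 kcal/mol, that is 10.4 kcal/mol, while the conductor-like model of acetonitrile gives 11.0 kcal/mol, and that leaves 0.6 kcal/mol, inside the margin; without the 1.8 kcal/mol of the rule the gap is 2.4 kcal/mol.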